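`COC(OC)/[C:8](C)=[S+:3]/[O-:6].C[C:7]#[C:4]Br`

Ring of five reacting atoms at the saddle point: C8, S3, O6, C7 and C4. That is where all the bond changes of this step happen. The step as drawn: `COC(OC)/[C:8](C)=[S+:3]/[O-:6].C[C:7]#[C:4]Br>>COC(OC)[C@:8]1(C)[S:3][O:6][C:7](C)=[C:4]1Br`.

Reading the left side atom by atom: in the sulfine `COC(OC)/[C:8](C)=[S+:3]/[O-:6]`, C8 carries a methyl group and a dimethoxymethyl group and is double-bonded to S3. S3 has the formal plus charge and holds O6, which has the formal minus charge. The alkyne `C[C:7]#[C:4]Br` has a methyl group on C7 and bromine on C4.

Now the right side. Two bonds form, C8-C4 and O6-C7. C8-S3 drops to a single bond. C4-C7 is drawn triple on the left and double on the right. Bromine stays on C4, the methyl group stays on C7, and the dimethoxymethyl group stays on C8, which is now a stereocentre in the product ring.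

As drawn, from left to right, this step is a 1,3-dipolar cycloaddition of a sulfine (a thiocarbonyl oxide) to an alkyne. This sulfine has two forms, and this step starts from the one with the larger group on carbon across from the oxygen; its barrier and reaction energy count from that form alone.

The saddle point and the minima on both sides were optimised at B3LYP-D3(BJ)/def2-SVP, and every other level here is a single point on those geometries. Open questions for later me: how high is the barrier at the geometry's own level, what do the two single points give, and how far apart do the numbers sit?

What follows is electronic energy at B3LYP-D3(BJ)/def2-SVP in the gas phase, with each barrier counted from the separated molecules, wherever nothing else is named. The optimised saddle point comes with a 12.3 kcal/mol barrier at B3LYP-D3(BJ)/def2-SVP in the gas phase, in electronic energy, above the separated molecules. The first single point gives a 13.0 kcal/mol barrier at PBE0-D3(BJ)/def2-SVP//B3LYP-D3(BJ)/def2-SVP in the gas phase, in electronic energy, above the separated molecules. The second single point brings a 22.7 kcal/mol barrier at ωB97M-V/def2-TZVP//B3LYP-D3(BJ)/def2-SVP in the gas phase, in electronic energy, above the separated molecules.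

Now the reaction energies, for the step from sulfine and alkyne to the ring. The optimised minima come with a reaction energy of -66.9 kcal/mol at B3LYP-D3(BJ)/def2-SVP in the gas phase, in electronic energy, between the separate, relaxed molecules of the two sides. The first single point gives a reaction energy of -73.3 kcal/mol at PBE0-D3(BJ)/def2-SVP//B3LYP-D3(BJ)/def2-SVP in the gas phase, in electronic energy, between the separate, relaxed molecules of the two sides. The second single point brings a reaction energy of -56.6 kcal/mol at ωB97M-V/def2-TZVP//B3LYP-D3(BJ)/def2-SVP in the gas phase, in electronic energy, between the separate, relaxed molecules of the two sides.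

Last, the barrier shifts, taken in the same order of levels. With B3LYP-D3(BJ)/def2-SVP as the reference, PBE0-D3(BJ)/def2-SVP//B3LYP-D3(BJ)/def2-SVP moves the barrier, counted from the separated molecules, by no more than 0.7 kcal/mol, in electronic energy in the gas phase: the two values count as about the same. With B3LYP-D3(BJ)/def2-SVP as the reference, ωB97M-V/def2-TZVP//B3LYP-D3(BJ)/def2-SVP gives a barrier, counted from the separated molecules, that is 10.4 kcal/mol higher, in electronic energy in the gas phase.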